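Look at the groups on the reacting atoms in `CCC(=O)[c:7]1[n:8][n:11][cH:9][n:1][n:2]1.C[C:5](C)=[CH:4][N+](=O)[O-]>>CCC(=O)[C@@:7]12[N:8]=[N:11][C@@H:9]([N:1]=[N:2]1)[C:5](C)(C)[C@@H:4]2[N+](=O)[O-]`. In the six-membered ring of the left-hand molecule, C7 carries the propanoyl group and C9 carries a hydrogen; C7 has N8 and N2 as neighbours, and C9 has N11 and N1. On the alkene, C4 carries the nitro group and a hydrogen, and C5 carries two methyl groups. What must change? Two bonds form, C7-C4 and C9-C5. C4-C5 drops to a single bond, and N2-N1 and N8-N11 each rise to a double bond. As drawn, from left to right, this step is a Diels-Alder reaction of an azine with an alkene or allene.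

Now, how high is the barrier of this step? Does one saddle point have one number? Which kind of energy do you quote, and from which starting point do you count? Let us walk through it. Energies are given in electronic energy at ωB97M-V/def2-TZVP//B3LYP-D3(BJ)/def2-SVP in the gas phase and a barrier is counted from the separated molecules, unless something else is named. On that footing the calculation gives a barrier of 15.6 kcal/mol above the separated molecules, in electronic energy at ωB97M-V/def2-TZVP//B3LYP-D3(BJ)/def2-SVP in the gas phase.

Now climb the ladder of energies, one rung at a time. Take the next kind of energy along, and you reach a barrier of 17.1 kcal/mol above the separated molecules, in electronic energy with zero-point energy at ωB97M-V/def2-TZVP//B3LYP-D3(BJ)/def2-SVP in the gas phase. What comes after that? Next comes a barrier of 16.2 kcal/mol above the separated molecules, in enthalpy at ωB97M-V/def2-TZVP//B3LYP-D3(BJ)/def2-SVP in the gas phase. One rung on, you meet a barrier of 32.5 kcal/mol above the separated molecules, in free energy (harmonic, 1 atm) at ωB97M-V/def2-TZVP//B3LYP-D3(BJ)/def2-SVP in the gas phase.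

What about the soft vibrations? The treatment of low modes after Grimme gives each vibration an entropy between that of a harmonic oscillator and that of a free rotor, the closer to the rotor the softer the vibration, while zero-point energy and enthalpy stay harmonic. Treated that way, the saddle point has a barrier of 32.4 kcal/mol above the separated molecules, in free energy (low modes after Grimme, 1 atm) at ωB97M-V/def2-TZVP//B3LYP-D3(BJ)/def2-SVP in the gas phase. The standard state is the remaining rung. Switch it, and the harmonic treatment gives a barrier of 30.6 kcal/mol above the separated molecules, in free energy (harmonic, 1 M) at ωB97M-V/def2-TZVP//B3LYP-D3(BJ)/def2-SVP in the gas phase. The low-mode treatment then gives a barrier of 30.5 kcal/mol above the separated molecules, in free energy (low modes after Grimme, 1 M) at ωB97M-V/def2-TZVP//B3LYP-D3(BJ)/def2-SVP in the gas phase.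

From where do you count, though? Everything so far starts at the separated molecules. The two partners also form a complex, and this gives you a second zero. Go back to the bare electronic energy and take that zero: you find a barrier of 24.4 kcal/mol above the complex of the two partners, in electronic energy at ωB97M-V/def2-TZVP//B3LYP-D3(BJ)/def2-SVP in the gas phase. On the last rung of the ladder, the same zero gives a barrier of 27.8 kcal/mol above the complex of the two partners, in free energy (low modes after Grimme, 1 M) at ωB97M-V/def2-TZVP//B3LYP-D3(BJ)/def2-SVP in the gas phase. How far apart do the two zeros lie? Counted from the complex of the two partners the barrier in electronic energy at B3LYP-D3(BJ)/def2-SVP in the gas phase is 12.1 kcal/mol higher than counted from the separated molecules. The depth of the complex is no sharp number here: in a double-zeta basis close partners borrow each other's basis functions, and that lowers both the complex and the transition state by a few kcal/mol against the separated molecules.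

Where does the step lead? The step shows a reaction energy that comes to -16.3 kcal/mol between the minima at the two ends of the path, in electronic energy at ωB97M-V/def2-TZVP//B3LYP-D3(BJ)/def2-SVP in the gas phase. The path also has a reaction energy that comes to -8.5 kcal/mol between the minima at the two ends of the path, in electronic energy at B3LYP-D3(BJ)/def2-SVP in the gas phase.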